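A: Take the bonds in `C([CH:3]=[CH2:2])Oc1[c:8]cc(C)cc1C[C@H]1[C@](C)(O)CC[C@H]2C(C)(CCC[C@]12C)C>>[c:8]12c(OC[C@@H:3]2[CH2:2])c(cc(C)c1)C[C@H]1[C@@](CC[C@@H]2[C@@]1(CCCC2(C)C)C)(O)C`: C3-C8 forms, and C2-C3 falls to a single bond. As drawn, no bond breaks.

B: What sits on the reacting atoms?

A: C8 is the ring carbon that carries the radical, and it bears no hydrogen. Its neighbour in the ring holds the ether oxygen. That oxygen carries a methylene group, which is bonded to C3. C3 bears one hydrogen, and C2 is the terminal methylene of the double bond.

B: Which carbon of the double bond does C8 bond to?

A: C3, the inner one. C2 stays outside the new ring, and in the product it is the carbon with the radical.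

B: And the bicyclic alcohol on the far side of the oxygen?

A: A methylene link ties it to the benzene ring, and it is bonded to none of the reacting atoms. As drawn, the step is an attack of an aryl radical on an allyl group that closes a five-membered ring.

B: How long are the two bonds at the saddle point?

A: The transition state has C3-C8 measuring 2.31 Å at the saddle point, with C2-C3 at 1.34 Å at the saddle.

B: What is the C2-C3 length in the reactant, for comparison?

A: The reactant has C2-C3 at 1.32 Å at the start of the path.

B: And in the product?

A: The product has a C3-C8 length of 1.52 Å at the path's product end, with C2-C3 at 1.48 Å at the path's end.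

B: What is the barrier?

A: The origin of energies and coordinates is a neural network potential, OrbMol v2. Barriers count from the reactant-side minimum, in gas-phase electronic energy. The step has a 3.1 kcal/mol barrier. One initial conformer stands behind the barrier.

B: Where does the step finish?

A: It comes out at a reaction energy of -34.0 kcal/mol, between the path's two minima. The potential was built to copy ωB97M-V/def2-TZVPD.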